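Which bonds have to be made and broken in `C[S@:2](=[O:1])[CH2:3][CH2:7]C(F)(F)C(F)(F)F>>C[S:2][OH:1].FC(F)(F)C(F)(F)[CH:7]=[CH2:3]`? H7-O1 has to form, and H7-C7 and C3-S2 have to break. As drawn, from left to right, this step is a sulfoxide syn elimination.

Now look at what you start from. It is one neutral molecule, a sulfoxide. S2 is drawn as a stereocentre, and it carries three groups: a methyl group, the double-bonded oxygen O1 and the methylene carbon C3. What is C3 joined to? To C7, another methylene carbon, and H7 is one of the two hydrogens on C7. C7 also carries a pentafluoroethyl group, attached through its difluoromethylene carbon, with a trifluoromethyl end beyond that. So the chain from S2 runs through C3 and C7 into the fluorinated group, and the reacting atoms are O1, S2, C3, C7 and H7. Where does H7 end up? On O1, which takes it from C7. The methyl group on S2 and the five fluorine atoms stand outside the list of changing bonds.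

Two molecules leave the step. In `C[S:2][OH:1]` the new bond is H7-O1: O1 now bears the former H7 and has a single bond to S2, and S2 has lost C3 and still bears its methyl group. In `[CH2:3]=[CH:7]C(F)(F)C(F)(F)F` C7-C3 rises to a double bond: C3 is now a terminal methylene end, and C7 bears one hydrogen and the pentafluoroethyl group.

Electronic energies in the gas phase, barriers from the reactant at its lowest located minimum; both levels on geometries from B3LYP-D3(BJ)/def2-SVP. This step's barrier is 21.8 kcal/mol at B3LYP-D3(BJ)/def2-SVP and 32.7 kcal/mol at ωB97M-V/def2-TZVP: it moves by +10.9 kcal/mol. Among the 48 steps of its class computed alike the median move is +12.1 kcal/mol; between +10.3 kcal/mol and +13.9 kcal/mol lie eight of ten: this step lies inside that span. In eight of ten or more of these steps the class's median, added to the barrier at B3LYP-D3(BJ)/def2-SVP, gave the barrier at ωB97M-V/def2-TZVP to within 1.8 kcal/mol: on a next step of the class computed alike allow for that much. On this step itself 21.8 kcal/mol with the median added gives 33.9 kcal/mol, 1.2 kcal/mol from the 32.7 kcal/mol at ωB97M-V/def2-TZVP: within that allowance; without the median added the miss is 10.9 kcal/mol; this step is one of the 48 steps counted.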